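Which bonds have to be made and broken in `N#C[C:2]1=[CH:1][CH:4]=[CH:6]CC1.C[C:9]#[C:5]C#N>>C[C:9]1=[C:5](C#N)[C@@H:6]2CC[C@@:2]1(C#N)[CH:1]=[CH:4]2`, and how far is its reaction energy corrected?

As drawn, from left to right, this step is a Diels-Alder reaction with an alkyne as the dienophile.

Two bonds are new on the product side, C2-C9 and C6-C5, and no pair of bonded atoms comes apart altogether. Start on the left. The diene `N#C[C:2]1=[CH:1][CH:4]=[CH:6]CC1` is a ring of six carbon atoms, with C2-C1 and C4-C6 drawn as double bonds and C1-C4 as the single bond between them; the other two ring atoms are methylene groups. At the ends of the diene, C2 bears a cyano group and C6 bears a hydrogen. The alkyne `C[C:9]#[C:5]C#N` is a short chain with its triple bond at C9-C5, where C9 bears a methyl group and C5 bears a cyano group. The new bond C2-C9 therefore joins the cyano-bearing end of the diene to the methyl-bearing alkyne carbon, and C6-C5 joins the hydrogen-bearing end to the cyano-bearing alkyne carbon. Now the right side, the product `C[C:9]1=[C:5](C#N)[C@H:6]2[CH:4]=[CH:1][C@:2]1(C#N)CC2`. C2-C1 drops to a single bond, C4-C6 drops to a single bond, and C1-C4 rises to a double bond. C9-C5 is drawn there as a double bond. C2 and C6 have become the bridgehead atoms of a bicyclic skeleton, linked by three bridges of two carbon atoms each: C1 with C4, C9 with C5, and the two methylene groups. The two cyano-bearing atoms C2 and C5 are now linked through C9.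

In this class two molecules become one; everything here is at B3LYP-D3(BJ)/def2-SVP in the gas phase, the geometries and harmonic frequencies too; the two reaction energies told here are taken between the separate, relaxed molecules of the two sides, as the product side's energy less the reactant side's; each species counts as an ideal gas at 1 atm, 298.15 K. A correction of +17.4 kcal/mol leads from this step's reaction energy of -44.4 kcal/mol in electronic energy to -27.0 kcal/mol in free energy. The entropy term alone comes to +14.5 kcal/mol: the product is one molecule where two moved and turned freely, and that motion is now vibration; beside the entropy term stands +2.9 kcal/mol of zero-point energy and thermal enthalpy. Over all 22,021 computed steps in which two molecules become one, whatever their class, none larger than 28 non-hydrogen atoms, the corrections centre on a median of +18.1 kcal/mol, with four in five between +16.1 kcal/mol and +19.7 kcal/mol; so a step of no known class is estimated by its electronic reaction energy plus 18.1 kcal/mol, with 2.0 kcal/mol as the margin. That count is mostly of cycloadditions, though, and a whole class of any kind can lie outside its margin, often at about 15 kcal/mol. In this one class 121 steps are counted: median correction +16.6 kcal/mol, four fifths of them between +15.6 kcal/mol and +19.0 kcal/mol; the step told here stands inside that range. For a further step of the class: add 16.6 kcal/mol to its electronic reaction energy to obtain the one in free energy; margin 2.4 kcal/mol, that range's farthest reach from its median; such a margin covers the correction alone and says nothing of how accurate either reaction energy is. Here the rule by the count of molecules yields -26.3 kcal/mol and the calculation -27.0 kcal/mol: a gap of 0.7 kcal/mol, inside that rule's margin of 2.0 kcal/mol. By the class's rule the estimate is -44.4 kcal/mol plus 16.6 kcal/mol, or -27.8 kcal/mol: a gap of 0.8 kcal/mol to the computed -27.0 kcal/mol, inside that rule's margin of 2.4 kcal/mol; of the two the rule by the count of molecules lands nearer.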